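Start with the drawing: `N#Cc1cccc([CH2:9][OH:5])c1.CC(C)[CH:3]=[O:8]>>N#Cc1cccc([CH:9]=[O:5])c1.CC(C)[CH2:3][OH:8]`. The step drawn here, read from left to right, is an uncatalysed transfer of two hydrogens from an alcohol to a carbonyl group. The alcohol `N#Cc1cccc([CH2:9][OH:5])c1` has a benzene ring with two groups on it, a cyano group and the carbon C9, and one ring carbon stands between them. C9 is joined to the ring and to the oxygen O5, and it carries two hydrogens, one of which is named H9. O5 carries H5. The second hydrogen on C9, the ring and the cyano group take no part in the bond changes as drawn. The partner is the aldehyde `CC(C)[CH:3]=[O:8]`. Its carbon C3 carries one hydrogen and is double-bonded to O8, and an isopropyl group, a branched carbon with two methyl groups on it, is joined directly to C3. O8 carries no hydrogen.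

Two bonds break, and both are on the alcohol: H9-C9 breaks at the carbon and O5-H5 breaks at the oxygen. Two bonds form, and both are on the aldehyde: H9-C3 is a new bond at the carbon and H5-O8 is a new bond at the oxygen. H9 thus passes from carbon to carbon and H5 from oxygen to oxygen. C9-O5 rises to a double bond, and C3-O8 drops to a single bond. The products are the aldehyde `N#Cc1cccc([CH:9]=[O:5])c1`, where C9 now bears a double bond to O5 and one hydrogen, and the alcohol `CC(C)[CH2:3][OH:8]`, where C3 now bears two hydrogens and O8 bears the former H5.

On geometries from B3LYP-D3(BJ)/def2-SVP throughout: electronic energies in the gas phase, with barriers from the separated molecules. +8.9 kcal/mol: by so much this step's barrier moves from B3LYP-D3(BJ)/def2-SVP, 16.9 kcal/mol, to ωB97M-V/def2-TZVP, 25.8 kcal/mol. That move has a median of +9.0 kcal/mol in its class (38 steps computed alike) and runs from +8.6 kcal/mol to +10.0 kcal/mol in eight of ten: this step lies inside that span. For a next step of this class computed alike: add the class's median to the barrier at B3LYP-D3(BJ)/def2-SVP and allow for 1.0 kcal/mol: so near the sum came to the barrier at ωB97M-V/def2-TZVP in eight of ten or more of these steps. For this step the sum is 25.9 kcal/mol and the barrier at ωB97M-V/def2-TZVP 25.8 kcal/mol: 0.1 kcal/mol apart, within the allowance.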